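`CC[C:7]#[N+:9][CH-:4][C:3]1=[C:2]([CH3:5])CCCC1>>CC/[CH:7]=[N:9]/[CH:4]=[C:3]1/CCCC[C:2]1=[CH2:5]`

`COC[C:7]#[N+:9][CH-:4][C:3]1=[C:2]([CH3:5])CCCC1>>COC/[CH:7]=[N:9]/[CH:4]=[C:3]1/CCCC[C:2]1=[CH2:5]`

The two reactions shown share their class: either one, taken from left to right as drawn, is a [1,6] shift of hydrogen from a methyl group, cis to the dipole on the far carbon of the vinyl group, to the nitrile carbon of a C-vinyl nitrile ylide, giving a 2-azatriene.

One change separates the two: the ethyl member has an ethyl group on C7, and the methoxymethyl member has a methoxymethyl group there, which puts an oxygen atom between the methylene and the terminal methyl. Left-hand side of each member: the nitrile ylide. C7 is triply bonded to N9, N9 carries the formal plus charge, and C4, next to it, carries the formal minus charge and one hydrogen. C4 is attached to the ring carbon C3, C3 is double-bonded to the ring carbon C2, and C2 bears the methyl carbon C5, which holds H5. Right-hand side of each member: the azatriene, with no formal charges. For both members, H5-C7 forms and H5-C5 breaks. C5-C2 rises to a double bond, giving a methylene end on the ring. C3-C4 rises to a double bond, and C2-C3 drops to a single bond. The carbon-nitrogen triple bond is a double bond on the right. The varied group stands directly on C7 on both sides, an atom whose bonds change. In the methoxymethyl member, its oxygen lies two bonds from C7.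

The four reaction energies are computed at B3LYP-D3(BJ)/def2-SVP for the gas phase; either member's reaction energy is a difference between the reactant and the product, each at its lowest located minimum: right-hand side less left-hand side; lower means further towards the negative; at 1.0 kcal/mol or less apart, two reaction energies are too close to call; structures are not part of the comparison: reactants and products are those of B3LYP-D3(BJ)/def2-SVP, and so are the harmonic frequencies; each free energy is that of ideal gases at 1 atm and 298.15 K.

The ethyl member's reaction energy in electronic energy amounts to -20.6 kcal/mol, the methoxymethyl member's to -17.4 kcal/mol: a difference of 3.2 kcal/mol, and the ethyl member lies lower.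

For the reaction energy in free energy the calculation returns -18.6 kcal/mol for the ethyl member and -16.1 kcal/mol for the methoxymethyl member: a difference of 2.5 kcal/mol, and the ethyl member lies lower.

Run the methoxymethyl member's reaction forwards and the ethyl member's backwards, on paper: the energy of that exchange is the methoxymethyl member's reaction energy less the ethyl member's.

The shifts from electronic energy to free energy are +2.0 kcal/mol (the ethyl member) and +1.3 kcal/mol (the methoxymethyl member): the difference goes from +3.2 kcal/mol to +2.5 kcal/mol, a change of 0.7 kcal/mol.

Within the class (123 counted pairs from 113 reactions), one reaction energy shifts by 2.1 kcal/mol and a pair's difference by 0.5 kcal/mol (median sizes); in eight pairs out of ten the difference changes by 1.0 kcal/mol at most; 88 pairs can be ranked in electronic energy, and in free energy the ranking is unchanged in 78, reversed in none and lost, as too close, in 10; this pair is one of the pairs counted for the class.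

In the case of one more pair from this class, take the difference as it stands in electronic energy and use that value in free energy: eight pairs out of ten stay within 1.0 kcal/mol; the lower member stays the lower in 78 of 88 pairs that can be ranked; one reaction energy alone shifts by 2.1 kcal/mol in the median, at least double the 0.5 kcal/mol of a difference; what is measured is the change of the kind of energy, not the error of the harmonic treatment.

Held against that rule, this pair's difference changes by 0.7 kcal/mol, within the rule's 1.0 kcal/mol; the ranking is the same both times: the ethyl member lies lower in electronic energy and in free energy.

How often such an estimate holds was counted on some computed cases of the class; for further cases it may hold less often.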